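Which bonds have to be made and broken to carry the left side of `CCOC(=O)c1cn[c:5]([N:9]=[N+:2]=[N-:6])[n:3]c1>>CCOC(=O)c1cn[c:5]2[n:9][n:2][n:6][n:3]2c1` over to the right side, and between which labelled atoms?

The step drawn here, read from left to right, is an azide-tetrazole ring closure.

Exactly one bond is new on the product side: N3-N6 forms. It joins the terminal nitrogen of the azide group to a nitrogen of the ring that carries the group. No pair of atoms linked on the left is parted on the right.

What is the molecule on the left? It is a pyrimidine, a six-membered ring with two ring nitrogens, one of them N3, with an ethyl ester group on the ring carbon across from C5. C5 carries the azide group, a chain of three nitrogens in the order N9, N2, N6. N6 is the terminal atom, with a formal negative charge, and N2 bears a formal positive charge.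

What is the molecule on the right? It is an isomer with two fused rings. The new ring has five members, C5, N9, N2, N6 and N3, four nitrogens and one carbon, and it shares C5 and N3 with the six-membered ring. The formal charges of the left side are gone.

What has changed at the reacting atoms? N6, bonded to one atom on the left, is bonded to two on the right. N3 goes from two ring bonds to three and becomes a fusion atom. C5-N9, drawn single on the left, gains double-bond character in the new ring.

Each reaction energy is the difference between the reactant and the product, each at its lowest located minimum: what the product side has, less what the reactant side has; the geometries, the harmonic frequencies and the energies all come from one level, B3LYP-D3(BJ)/def2-SVP in the gas phase; the class is one in which one molecule becomes another.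

In electronic energy the reaction energy is 6.8 kcal/mol, with zero-point energy 7.6 kcal/mol: this step's correction comes to +0.8 kcal/mol.

With the count of molecules unchanged no vibration is won from free motion or lost to it; each vibration holds zero-point energy even at absolute zero, and the correction comes from how stiff the vibrations are on either side.

Taking every class together, over 14,077 computed steps in which one molecule becomes another, none larger than 26 non-hydrogen atoms, the middle one of the corrections is 0.0 kcal/mol; four in five stay between -0.9 kcal/mol and +1.8 kcal/mol; for a step whose class is not counted, that gives: the electronic reaction energy as it stands, margin 1.8 kcal/mol.

In this one class 401 steps are counted: median correction +1.0 kcal/mol, four fifths of them between +0.9 kcal/mol and +1.7 kcal/mol; this step's own correction lies under that range.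

The finer rule puts the reaction energy with zero-point energy of a further step of the class at its electronic reaction energy plus 1.0 kcal/mol, margin 0.7 kcal/mol (how far that range reaches from its median); such a margin covers the correction alone and says nothing of how accurate either reaction energy is.

On this step the coarser rule adds nothing: 6.8 kcal/mol against 7.6 kcal/mol computed, 0.8 kcal/mol apart, inside the coarser rule's margin of 1.8 kcal/mol.

The class's rule yields 6.8 kcal/mol plus 1.0 kcal/mol, that is 7.8 kcal/mol, and leaves 0.2 kcal/mol to the computed 7.6 kcal/mol: inside the class's margin of 0.7 kcal/mol; on this step the class's rule is the closer of the two; since the class's margin is the longer side of the class's range, a step beyond the end nearer the median can still lie inside that margin.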